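`C[C:8](=O)[O:9]/[CH:7]=[CH:5]\[C:4](C1OCCO1)=[O:6]>>C[C:8](=O)[O:6]/[C:4](C1OCCO1)=[CH:5]\[CH:7]=[O:9]`

`C[C:8](=O)[O:9]/[CH:7]=[CH:5]\[C:4](c1ccccn1)=[O:6]>>C[C:8](=O)[O:6]/[C:4](c1ccccn1)=[CH:5]\[CH:7]=[O:9]`

One class holds both reactions shown: taken from left to right as drawn, either one is a 1,5-shift of an acyl group between the two oxygens of an enol ester of a 1,3-dicarbonyl compound.

The single change between the two structures is the group on C4: the 1,3-dioxolan-2-yl member carries a five-membered ring with two oxygens there, and the 2-pyridyl member carries a six-membered ring with one nitrogen. The left-hand side of each reaction is a ketone at C4, with O6 as its carbonyl oxygen. C5 stands next to C4 and is joined by a double bond to C7, and C7 bears O9, the oxygen that holds the acetyl group through C8. The right-hand side is an aldehyde at C7, with the acetyl group on O6. The O6-C8 bond is new on the right-hand side, and the O9-C8 bond is gone. C4-C5 rises to a double bond. C7-O9 rises to a double bond. O6-C4 drops to a single bond. C5-C7 drops to a single bond. On both sides the changed group is bonded directly to C4, so it stands on an atom whose bonds change. It is attached through the ring carbon between the two oxygens in the 1,3-dioxolan-2-yl member and through the ring carbon next to nitrogen in the 2-pyridyl member. O6 and C5 stand next to that position on both sides, and C7, O9 and C8 lie further off.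

What is compared throughout is the electronic reaction energy at B3LYP-D3(BJ)/def2-SVP; structures are not part of the comparison: reactants and products are the gas-phase ones in both media; two reaction energies within 1.0 kcal/mol of each other are too close to call; otherwise the more negative one is named as the lower; for both members the reaction energy is taken between the reactant and the product, each at its lowest located minimum, right-hand side less left-hand side.

For the reaction energy in the gas phase the calculation returns 0.2 kcal/mol for the 1,3-dioxolan-2-yl member and 2.0 kcal/mol for the 2-pyridyl member; the two differ by 1.8 kcal/mol, with the 1,3-dioxolan-2-yl member the lower.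

The 1,3-dioxolan-2-yl member's reaction energy in a conductor-like polarizable continuum model of toluene amounts to 0.8 kcal/mol, the 2-pyridyl member's to 2.3 kcal/mol: the 1,3-dioxolan-2-yl member is lower in reaction energy by 1.5 kcal/mol.

On paper, the 2-pyridyl member's reaction forwards and the 1,3-dioxolan-2-yl member's backwards add up to an exchange, whose energy is the 2-pyridyl member's reaction energy less the 1,3-dioxolan-2-yl member's.

The shifts from the gas phase to the conductor-like model of toluene are +0.6 kcal/mol (the 1,3-dioxolan-2-yl member) and +0.3 kcal/mol (the 2-pyridyl member); with its sign, the difference is +1.8 kcal/mol before and +1.5 kcal/mol after the change, 0.3 kcal/mol apart.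

For this class the count runs over 292 pairs, which draw on 222 reactions: a reaction energy shifts by 0.1 kcal/mol in the median, a difference by 0.2 kcal/mol (sizes only); eight in ten differences change by 0.4 kcal/mol at most; ranking is possible in the gas phase for 76 pairs: in the conductor-like model of toluene the ranking comes out the same in 63, opposite in none, too close to call in 13; this pair is part of that count.

If a further pair from the class is to be judged, the difference in the gas phase serves as the estimate in the conductor-like model of toluene, to within 0.4 kcal/mol eight times out of ten; in 63 of the 76 ranked pairs the lower member stays the same; single reaction energies are shifted no more than differences in this class: 0.1 kcal/mol against 0.2 kcal/mol in the median; agreement between the two settings is counted; the accuracy of the continuum model is a separate matter.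

In this pair the difference changes by 0.3 kcal/mol, within the rule's 0.4 kcal/mol; in the gas phase as in the conductor-like model of toluene, the lower reaction energy belongs to the 1,3-dioxolan-2-yl member.

How often such an estimate holds was counted on some computed cases of the class; for further cases it may hold less often.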